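Question: how does the open chain `C/[C:5]([CH:8]=[C:3]=O)=[CH:4]\O` close to the bicycle `C[C:5]12[C:3](=O)[CH:8]1[CH:4]2O`, how high is the climb, and what does the transition state look like?

On seeing the structures, the forecaster thought of a conjugated chain that would have to be twisted into two fused three-membered rings. Nothing is split off in this step. Two new bonds are drawn: C5-C3 forms and C4-C8 forms, and the two small rings share the C5-C8 edge. The reacting atoms make up a ring of four atoms at the transition state. The forecaster reasoned that the product should lie high in energy above the open chain. It reasoned that the barrier should therefore be high as well, and that the transition state should come late and look like the bicycle. The forecaster expected the two new bonds to close unevenly. It reasoned that the hydroxyl-bearing end carbon would swing onto the ketene CH carbon with ease, so that this contact should be the tighter one at the saddle point. The forecaster pictured the link from the methyl-bearing carbon to the carbonyl carbon as trailing, and it expected that distance to stay the longer of the two. It thought that the carbonyl group would still be leaning away while the other triangle closed.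

Now the calculation, geometry ahead of energy. The saddle point has C5-C3 at 1.63 Å and C4-C8 at 2.12 Å at the transition state. For reference, the finished bicycle shows C5-C3 measuring 1.45 Å at the product end of the path and C4-C8 measuring 1.50 Å. To judge how much bonding these distances carry, a convention is needed: charges are IAO charges and bond orders are Wiberg bond orders in the IAO basis, at B3LYP-D3(BJ)/def2-SVP. The calculation gives a C5-C3 bond order of 0.69 at the transition state and a C4-C8 bond order of 0.37. On the sequence, along the path C5-C3 changes before C4-C8, and the path has a single stage. On the position of the saddle point along the way, the two forming bonds have made 51% of their change in bond order on average at the transition state.

For the energies a second convention holds: energies are given in electronic energy at M06-2X/def2-TZVP//B3LYP-D3(BJ)/def2-SVP in the gas phase, unless something else is named, and a barrier is counted from the minimum at the reactant end of the path. The calculation gives a 49.9 kcal/mol barrier in electronic energy above the minimum at the reactant end of the path at M06-2X/def2-TZVP//B3LYP-D3(BJ)/def2-SVP in the gas phase. Between the two end points it gives a reaction energy of 20.9 kcal/mol in electronic energy between the minima at the two ends of the path at M06-2X/def2-TZVP//B3LYP-D3(BJ)/def2-SVP in the gas phase.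

The verdicts can be taken item by item. On the height of the climb, the blind forecast of 48.0 kcal/mol for the barrier in electronic energy above the minimum at the reactant end of the path at M06-2X/def2-TZVP//B3LYP-D3(BJ)/def2-SVP in the gas phase came out 1.9 kcal/mol too low, which counts as a hit. On the bond to the carbonyl carbon, the blind forecast of 2.25 Å for C5-C3 at the transition state came out 0.62 Å too long. On the other new bond, the forecast of 1.95 Å for C4-C8 came out 0.17 Å too short. On the place of the saddle point, the blind forecast that the transition state would be late does not hold: the transition state is central.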